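Which bonds have to be made and broken, atom by atom, in `C[C:9]#[N+:5][CH2-:3].N#CC[N:4]=[CH2:1]>>C[C:9]1=[N:5][CH2:3][N:4](CC#N)[CH2:1]1`? The step drawn here, read from left to right, is a 1,3-dipolar cycloaddition of a nitrile ylide to an imine.

What stands on the left? The nitrile ylide `[CH2-:3][N+:5]#[C:9]C` has a methyl group on C9, and its methylene end C3 carries the formal negative charge, with the formal positive charge on N5. The imine `[CH2:1]=[N:4]CC#N` has a methylene end at C1 and a cyanomethyl group on N4.

What stands on the right? The one molecule `CC1=NCN(CC#N)C1` has a five-membered ring with two nitrogen atoms in it, and it carries no formal charges.

Which bonds are new, and which are gone? C9-C1 forms, and C3-N4 forms. C1-N4 drops to a single bond, and the triple bond of the ylide is drawn as a double bond in the product. No pair of atoms bonded on the left stands unbonded on the right.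

Everything here is at B3LYP-D3(BJ)/def2-SVP in the gas phase, the geometries and harmonic frequencies too; each reaction energy is the difference between the separate, relaxed molecules of the two sides: what the product side has, less what the reactant side has; throughout this class two molecules become one. In electronic energy the reaction energy is -66.3 kcal/mol, with zero-point energy -60.5 kcal/mol: this step's correction comes to +5.8 kcal/mol. Zero-point energy is what vibrations hold even at absolute zero; where two molecules join, part of their translation and rotation turns into new vibrations, which add to the product side's zero-point energy. Whatever the class, over 22,029 computed steps in which two molecules become one, the largest with 28 non-hydrogen atoms, the median of the corrections is +4.5 kcal/mol and four in five fall between +3.4 kcal/mol and +5.6 kcal/mol; without a class to go by, the estimate is the electronic reaction energy plus 4.5 kcal/mol, give or take 1.1 kcal/mol. That margin comes from the classes counted, most of them cycloadditions, and holds less often outside them. For the 45 steps counted in this class alone the correction has a median of +5.9 kcal/mol and spans +5.7 kcal/mol to +6.5 kcal/mol in four cases of five; this step's own correction lies inside that range. The finer rule puts the reaction energy with zero-point energy of a further step of the class at its electronic reaction energy plus 5.9 kcal/mol, margin 0.6 kcal/mol, that range's farthest reach from its median; such a margin covers the correction alone and says nothing of how accurate either reaction energy is. For this step the coarser estimate is -61.8 kcal/mol, the computed value -60.5 kcal/mol: 1.3 kcal/mol away, outside the coarser rule's margin of 1.1 kcal/mol. The class's rule, worked likewise: -66.3 kcal/mol plus 5.9 kcal/mol gives -60.4 kcal/mol, 0.1 kcal/mol from the computed -60.5 kcal/mol, inside the class's margin of 0.6 kcal/mol; the nearer estimate is the class's.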